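The five-membered ring of `N#Cc1ccc(-c2ccc(-[c:4]3[n:7][s:5][c:6](=O)[o:3]3)s2)cc1` runs from O3 to C4, on to N7 and S5, then to C6 and back to O3. C4 carries a thiophene ring, and the other carbon next to the thiophene sulfur bears a phenyl ring with a cyano group. C6 carries the exocyclic carbonyl oxygen. N7 sits between C4 and S5, O3 sits between C4 and C6, and neither has a substituent of its own.

Which atoms leave the ring, and which stay on the thiophene? As drawn, the reaction is `N#Cc1ccc(-c2ccc(-[c:4]3[n:7][s:5][c:6](=O)[o:3]3)s2)cc1>>N#Cc1ccc(-c2ccc([C:4]#[N+:7][S-:5])s2)cc1.O=[C:6]=[O:3]`. As drawn, from left to right, this step is a loss of carbon dioxide from a 1,3,4-oxathiazol-2-one to a nitrile sulfide. Two bonds break, C4-O3 and S5-C6. C6-O3 rises to a double bond in the small molecule that departs, and C4-N7 rises to a triple bond. The fragment left on the thiophene ends in C4, N7 and S5, with a formal positive charge on N7 and a formal negative charge on S5.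

Where do the structures of this path come from? The saddle point and the minima on both sides were optimised at B3LYP-D3(BJ)/def2-SVP, and each other level here is a single point on those geometries. How high is the barrier of this step, and how far does that number differ from level to level? What follows is electronic energy at B3LYP-D3(BJ)/def2-SVP in the gas phase wherever nothing else is named, with each barrier counted from the minimum at the reactant end of the path.

What does a change of level do to the barrier? Set against B3LYP-D3(BJ)/def2-SVP, PBE0-D3(BJ)/def2-TZVP//B3LYP-D3(BJ)/def2-SVP raises the barrier, counted from the minimum at the reactant end of the path, by 7.4 kcal/mol, both in electronic energy in the gas phase. And the third level, on the same geometries? Set against B3LYP-D3(BJ)/def2-SVP, ωB97X-D/def2-SVP//B3LYP-D3(BJ)/def2-SVP raises the barrier, counted from the minimum at the reactant end of the path, by 7.3 kcal/mol, both in electronic energy in the gas phase.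

Which barriers stand behind those shifts? With the saddle point and the minima on both sides kept as optimised at B3LYP-D3(BJ)/def2-SVP, the barrier in electronic energy above the minimum at the reactant end of the path in the gas phase comes to 34.4 kcal/mol at B3LYP-D3(BJ)/def2-SVP, 41.7 kcal/mol at PBE0-D3(BJ)/def2-TZVP and 41.6 kcal/mol at ωB97X-D/def2-SVP.

The two ends of the path remain: how do they stand to each other at each level? The level of the geometries gives a 7.8 kcal/mol reaction energy in electronic energy between the minima at the two ends of the path at B3LYP-D3(BJ)/def2-SVP in the gas phase. Next comes a 17.1 kcal/mol reaction energy in electronic energy between the minima at the two ends of the path at PBE0-D3(BJ)/def2-TZVP//B3LYP-D3(BJ)/def2-SVP in the gas phase. Then there is a 14.0 kcal/mol reaction energy in electronic energy between the minima at the two ends of the path at ωB97X-D/def2-SVP//B3LYP-D3(BJ)/def2-SVP in the gas phase.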